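Two bonds change in `c1c(cc2nc(n(CC3CCCCC3)c2[c:9]1[Cl:3])NCc1ccccc1Cl)C(N)=O.C[S-:7]>>c12nc(NCc3c(Cl)cccc3)n(CC3CCCCC3)c1[c:9]([S:7]C)cc(C(N)=O)c2.[Cl-:3]`: C9-S7 forms and C9-Cl3 breaks. What happens here is an attack of an anionic nucleophile on a halogen-bearing aromatic carbon.

What surrounds the reacting carbon? The substrate has a six-membered ring fused to a five-membered ring that holds two nitrogens. C9 belongs to the six-membered part and bears Cl3. One neighbour of C9 is a fusion carbon, bonded to the ring nitrogen that carries the cyclohexylmethyl group. The other neighbour bears a hydrogen, and the ring atom beyond it carries the primary amide group. The methanethiolate is an anion, and S7 is its reacting atom. On the product side, S7 links the methyl group to C9, and Cl3 stands alone as chloride.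

How long are the two bonds at the transition state? The transition state has a C9-S7 length of 2.27 Å and C9-Cl3 at 1.84 Å at the transition state. For comparison, the optimised structures on the two sides have C9-Cl3 of length 1.74 Å at the path's start and C9-S7 measuring 1.78 Å at the path's end.

In what comes next, GFN2-xTB yielded both the charges and the Wiberg bond orders. How far has each bond changed at the saddle point? The computation shows a bond order of 0.42 for C9-S7 at the saddle beside a bond order of 0.85 for C9-Cl3.

Which partner gives electrons? The methanethiolate has given up charge at the transition state, and the substrate has taken up charge at the transition state.

How high is the climb to this structure? OrbMol v2 (a neural network potential) gave coordinates and energies. Gas-phase free energy (298 K and 1 atm, low modes treated after Grimme) is meant, measured from the complex of the two partners, where nothing else is named. The step has a barrier of 15.7 kcal/mol. The barrier is that of one initial conformer.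

Where does the step come out once the chloride has gone from C9? The computation shows a -50.9 kcal/mol reaction energy, between the minima at either end, with the products together as one complex. The potential was fitted to ωB97M-V with def2-TZVPD. To match DFT on similar steps, the energy of the saddle point was lowered by three tenths of a kcal/mol.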